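The forecaster thought first of a double hydrogen transfer. It pictured both hydrogens of the alkene partner being handed over at once, with no radical or ionic species in between.

I check this against the drawings before I go on. The reactants are `N/C(O)=C(\N)O` and `C=CC`. The products are `C#CC` and `NC(O)C(N)O`. With labels the whole step is `N/[C:5](O)=[C:3](\N)O.C[CH:1]=[CH2:6]>>C[C:1]#[CH:6].N[CH:5](O)[CH:3](N)O`. H1 sits on C1 in the reactant and on C3 in the product. H6 sits on C6 in the reactant and on C5 in the product. So C1-H1 breaks and C6-H6 breaks. H1-C3 forms and H6-C5 forms. I count the ring of reacting atoms: C1, H1, C3, C5, H6, C6. Six atoms. Good.

Now the forecaster's argument on the energy. The forecaster reasoned that turning an alkene into an alkyne would be costly, since the hydrogens given up were thought to be strongly bound. The forecaster judged that the other partner would be a reluctant taker of hydrogen, so the gain there should fall short of the cost. It reasoned that the step as a whole would therefore cost energy.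

From that came the guess on position. The forecaster concluded that the transition state should be late, with the hydrogens expected nearer to their new carbons than to their old ones. For the pair around H1 it expected a stretched breaking bond, and it expected the forming bond to be the shorter of the two.

Then the height. The forecaster argued that stretching two bonds to hydrogen at once should carry a large intrinsic cost. It reasoned that the cost of the reaction itself would come on top.

That is the forecast. Now I look at the saddle point, geometry to begin with. The calculation gives lengths of 1.30 Å for H1-C3 and 1.37 Å for H6-C5 and 1.43 Å for C1-H1 and 1.35 Å for C6-H6 at the transition state. Within the H1 pair I need nothing further. For the other pair of comparisons: H6-C5 at the transition state, 1.37 Å, is longer than H1-C3, 1.30 Å, and C1-H1 at the transition state, 1.43 Å, is longer than C6-H6, 1.35 Å.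

Next I want bond orders. A word on what they are: the charges are IAO charges and the bond orders are of Wiberg's kind, in the IAO basis, at B3LYP-D3(BJ)/def2-SVP on the data set's geometries. On the change at H1: H1-C3 has made 57% of its change in bond order at the transition state, and C1-H1 has made 58% of its change in bond order. On the change at H6: H6-C5 has made 48% of its change in bond order, and C6-H6 has made 50% of its change in bond order. Over all four: the four forming and breaking bonds have made 53% of their change in bond order on average. The calculation also gives a synchronicity of 0.95 at the transition state. The two carbon-carbon bonds of the ring show a C1-C6 bond order of 2.28 at the transition state and a C3-C5 bond order of 1.15.

Now the energies. The convention comes in here: unless something else is named, an energy here is an electronic energy at B3LYP-D3/TZVP in the gas phase, and a barrier is counted from the separate reactants, each as the data set optimised it on its own. The RGD1 data set reports no path followed from this saddle point at a DFT level; it assigned the saddle point to this reaction with a trained classifier; the energies, at B3LYP-D3/TZVP, are the set's own, and the bond orders and charges are ours, at B3LYP-D3(BJ)/def2-SVP on the set's geometries. For the forward direction the calculation gives a barrier in electronic energy at B3LYP-D3/TZVP in the gas phase (above the separate reactants, each as the data set optimised it on its own) that comes to 64.0 kcal/mol. Between the two sides it gives a reaction energy of 17.2 kcal/mol in electronic energy at B3LYP-D3/TZVP in the gas phase (between the molecules of the two sides, each as the data set optimised it on its own). For the way back it gives a reverse barrier in electronic energy at B3LYP-D3/TZVP in the gas phase (above the separate products, each as the data set optimised it on its own) that comes to 46.8 kcal/mol.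

I go through the items one at a time. On the forming bond at H1: the blind forecast of 1.32 Å for H1-C3 at the transition state was 0.02 Å too long, which counts as a hit. On the breaking bond at H1: the forecast of 1.42 Å for C1-H1 was 0.01 Å too short, which counts as a hit. On the position of the saddle point: the blind forecast that the transition state would be late does not hold: the saddle point is central. On the barrier: the blind forecast of 60.0 kcal/mol for the barrier in electronic energy at B3LYP-D3/TZVP in the gas phase (above the separate reactants, each as the data set optimised it on its own) was 4.0 kcal/mol too low.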